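Question: for the step `[CH2:3]=[S+:8][O-:9].C[C:6](C)=[CH:4]c1cccnc1>>C[C:6]1(C)[CH2:3][S:8][O:9][C@@H:4]1c1cccnc1`, how far along its path does the saddle point lie, how does that go with the reaction energy, and where does this step stand among its like?

Two bonds form, C3-C6 and O9-C4, and nothing is drawn as breaking outright: C3-S8 drops to a single bond, and so does C6-C4. The step drawn here, read from left to right, is a 1,3-dipolar cycloaddition of a sulfine (a thiocarbonyl oxide) to an alkene.

The sulfine is `[CH2:3]=[S+:8][O-:9]`. Its three reacting atoms make a chain. C3 is a methylene end and bears two hydrogens, S8 stands in the middle with a formal positive charge, and O9 is the terminal atom with a formal negative charge. S8 and O9 carry no other group.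

The alkene is `C[C:6](C)=[CH:4]c1cccnc1`. Its two ends differ. C6 bears two methyl groups and C4 bears one hydrogen and a pyridine ring. The ring is attached to C4 through a carbon separated from the ring nitrogen by one other ring carbon, so the nitrogen stands meta to the attachment point.

Following the labels across the arrow gives the way the two molecules are joined. The methylene end of the sulfine meets the alkene carbon with the two methyl groups, and the oxygen end meets the alkene carbon with the pyridine ring.

The product is `C[C:6]1(C)[CH2:3][S:8][O:9][C@@H:4]1c1cccnc1`, a saturated ring of five atoms that runs C6, C3, S8, O9, C4 and back to C6. Its formal charges are gone. S8-O9 is drawn as a single bond on both sides of the arrow and stands in the new ring. C6 now bears its two methyl groups along with C3 and C4, and so is a carbon with four carbon neighbours. C4 bears hydrogen, O9, C6 and the pyridine ring, and is drawn as a stereocentre with one configuration.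

At the saddle point the reacting atoms C3, S8, O9, C4 and C6 form a ring of five atoms, in the exo arrangement.

A bond's progress is the share made of its change in Wiberg bond order from end to end of the path; the energies, electronic, in the gas phase, at B3LYP-D3(BJ)/def2-SVP, count from the complex of the two partners. The barrier comes to 18.6 kcal/mol, the reaction energy to -35.3 kcal/mol. The saddle point has C3-C6 at 2.11 Å (bond order 0.43) and O9-C4 at 2.41 Å (bond order 0.24). There the two forming bonds have come 34% of their way on the mean; in its class, 299 steps computed alike, the median is 37% and eight of ten lie between 33% and 39%: this step lies at the lower edge of that span, within a point of its end. Halved at the median of their reaction energies, -30.6 kcal/mol, these steps show a median of 36% at the saddle points of the more downhill half and of 38% in the other half: in this class the bonds have come less far at the saddle points of the more downhill steps; this step is of the more downhill half. Three classes, computed alike and ordered by their median reaction energies, each with that median and, behind it, the median of how far the bonds have come at its saddle points: 123 steps of the kind a 1,3-dipolar cycloaddition of an azomethine ylide to an alkyne: -67.2 kcal/mol, 21%; this step's own class, 299 steps: -30.6 kcal/mol, 37%; 143 steps of the kind a [2+2] cycloreversion of a beta-lactone to a ketene and a carbonyl compound: +25.4 kcal/mol, 62%. In this step's class the bonds have come within 4 points of the class's median in eight of ten or more of the steps: so much to allow for on a next step of the class; less far the more downhill that next step is. Oxidised sulfur needs a larger basis than def2-SVP. On the same geometries the more reliable ωB97M-V/def2-TZVP gives this step a barrier of 27.8 kcal/mol and a reaction energy of -30.5 kcal/mol. At ωB97M-V/def2-TZVP the median reaction energy for this step's class would be about -27 kcal/mol in place of -30.6 kcal/mol.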